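The case begins at the reactant end of the path, where the two molecules are drawn as separate partners and each bond stands as on the left of the scheme: `C=C/[CH:6]=[N+:7](/C)[O-:8].CO/[CH:2]=[CH:1]/C#N>>C=C[C@@H:6]1[N:7](C)[O:8][C@H:2](OC)[C@H:1]1C#N`. In the first molecule, C6 carries a vinyl group and a hydrogen and is doubly bonded to N7. N7 carries a methyl group and the formal positive charge, and it is singly bonded to O8, which carries the formal negative charge. The second molecule is an alkene: C1 and C2 are doubly bonded, the cyano group stands on C1 and the methoxy group on C2.

As drawn, from left to right, this step is a 1,3-dipolar cycloaddition of a nitrone to an alkene.

Two new bonds are drawn on the right, C6-C1 and O8-C2, and they join the two molecules at both ends. The ring of the drawn product holds five atoms, in the sequence C6, N7, O8, C2, C1. In the same drawing, C6-N7 drops to a single bond, C1-C2 drops to a single bond, and the formal charges on N7 and O8 are gone. The vinyl group stays on C6, the cyano group on C1 and the methoxy group on C2. The transition state of this path is endo, with the cyano group as the reference group, and its reacting atoms form a ring of five atoms. The drawing leaves open where that transition state lies on the path and how high it stands.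

For the numbers that follow, the level is B3LYP-D3(BJ)/def2-SVP in the gas phase, the energies are given in electronic energy and a barrier is counted from the complex of the two partners, unless something else is named. Throughout, by bond order is meant the Wiberg bond order in the IAO basis, by charge the IAO charge.

The pairs of atoms to look at on the path are C6 with C1 and O8 with C2. 3% into the stretch of the path in which the bonds change, the electronic energy at B3LYP-D3(BJ)/def2-SVP in the gas phase stands at 5.9 kcal/mol above the complex of the two partners; C6-C1 is 2.71 Å long (bond order 0.04), O8-C2 is 2.35 Å long (0.10).

Where does the transition state lie on this path? 50% of the stretch of the path in which the bonds change lies before the transition state. And how far have the bond changes come there? Judged by how far the bond changes have come at the transition state, 43% on average (under 40% early, over 60% late), the transition state is central; the per cent of the stretch says where it lies on the way, which is another measure. How high does the transition state stand? The saddle point carries an 18.6 kcal/mol barrier at B3LYP-D3(BJ)/def2-SVP in the gas phase, in electronic energy, above the complex of the two partners. Beside it stands an 18.9 kcal/mol barrier at ωB97M-V/def2-TZVP//B3LYP-D3(BJ)/def2-SVP in the gas phase, in electronic energy, above the complex of the two partners. The path runs in one stage.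

Toward the close of the stretch, C6 with C1 and O8 with C2 are again the atoms to look at. 99% into the stretch of the path in which the bonds change, the electronic energy at B3LYP-D3(BJ)/def2-SVP in the gas phase stands at 5.4 kcal/mol below the complex of the two partners; C6-C1 is 1.61 Å long (bond order 0.90), O8-C2 is 1.46 Å long (0.90). The point at 99% of that stretch is not the path's end: its energy stands 5.6 kcal/mol above the minimum at the product end of the path. The calculation gives a reaction energy of -11.0 kcal/mol at B3LYP-D3(BJ)/def2-SVP in the gas phase, in electronic energy, between the minima at the two ends of the path. With the geometries unchanged, a better level, ωB97M-V/def2-TZVP, gives this step a reaction energy of -21.8 kcal/mol.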